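`CC[C:6](=O)[N:5](C)/[CH:3]=[N:1]/c1ccc(F)cc1`

I start with what is drawn. C6 is the carbonyl carbon of a propanoyl group. It sits on N5, and N5 also carries a methyl group. C3 bears one hydrogen and stands between the two nitrogens. It is double-bonded to N1. N1 carries a benzene ring with fluorine para to the nitrogen.

I write the step down: `CC[C:6](=O)[N:5](C)/[CH:3]=[N:1]/c1ccc(F)cc1>>CC[C:6](=O)[N:1](c1ccc(F)cc1)/[CH:3]=[N:5]/C`.

As drawn, from left to right, this step is a 1,3-shift of an acyl group between the two nitrogens of an amidine.

So C6-N1 forms and C6-N5 breaks. N5-C3 rises to a double bond. C3-N1 drops to a single bond.

Before any number, I take the forecaster's view. The forecaster pictured N1 attacking C6 through its lone pair. It pictured both nitrogens partly bonded to C6 in a cyclic transition state. It reasoned that the carbonyl would have to pyramidalize. It reasoned that the amide link between C6 and N5 would have to break before the new amide formed. The cyclic arrangement should cost energy, so the forecaster expected a price above that of a bond rotation. The forecaster judged the lone pair well placed, so it expected the barrier to stay within reach.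

Now the two ends. The forecaster thought the methyl-bearing nitrogen would give a well-stabilized amide. It reasoned that the ring on N1 would conjugate with the imine double bond in the reactant. In the product the ring should compete with the carbonyl for the nitrogen lone pair. The forecaster concluded that the reactant would be the more stable isomer and that the step would run uphill.

I need an energy now. What follows is electronic energy at ωB97M-V/def2-TZVP on geometries from B3LYP-D3(BJ)/def2-SVP in the gas phase, with each barrier counted from the reactant at its lowest located minimum, wherever nothing else is named.

The calculation gives a barrier of 39.6 kcal/mol at ωB97M-V/def2-TZVP//B3LYP-D3(BJ)/def2-SVP in the gas phase, in electronic energy, above the reactant at its lowest located minimum.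

The blind forecast of 31.0 kcal/mol for the barrier in electronic energy above the reactant at its lowest located minimum at ωB97M-V/def2-TZVP//B3LYP-D3(BJ)/def2-SVP in the gas phase was 8.6 kcal/mol too low.

Next I keep the geometries and swap the method. With the saddle point and the minima on both sides kept as optimised at B3LYP-D3(BJ)/def2-SVP, the barrier in electronic energy above the reactant at its lowest located minimum in the gas phase comes to 37.9 kcal/mol at B3LYP-D3(BJ)/def2-SVP, 37.5 kcal/mol at PBE0-D3(BJ)/def2-TZVP, 38.9 kcal/mol at ωB97X-D/6-311+G(d,p), 39.3 kcal/mol at ωB97X-D/def2-TZVP and 39.6 kcal/mol at ωB97M-V/def2-TZVP.

I take the shifts one at a time. From B3LYP-D3(BJ)/def2-SVP to PBE0-D3(BJ)/def2-TZVP//B3LYP-D3(BJ)/def2-SVP the barrier, counted from the reactant at its lowest located minimum, moves by 0.4 kcal/mol: the two values count as about the same; both barriers are in electronic energy in the gas phase.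

Another comparison comes next. From B3LYP-D3(BJ)/def2-SVP to ωB97X-D/6-311+G(d,p)//B3LYP-D3(BJ)/def2-SVP the barrier, counted from the reactant at its lowest located minimum, moves by 1.0 kcal/mol: the two values count as about the same; both barriers are in electronic energy in the gas phase.

One remains. From B3LYP-D3(BJ)/def2-SVP to ωB97X-D/def2-TZVP//B3LYP-D3(BJ)/def2-SVP the barrier, counted from the reactant at its lowest located minimum, rises by 1.4 kcal/mol; both barriers are in electronic energy in the gas phase.

I add solvent last. Going from the gas phase to a conductor-like polarizable continuum model of acetonitrile at B3LYP-D3(BJ)/def2-SVP, in electronic energy, moves the barrier, counted from the reactant at its lowest located minimum, by 0.7 kcal/mol: the two values count as about the same.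

A second model of that medium is next. Going from the gas phase to the SMD (solvation model based on density) continuum model of acetonitrile at B3LYP-D3(BJ)/def2-SVP, in electronic energy, moves the barrier, counted from the reactant at its lowest located minimum, by 0.8 kcal/mol: the two values count as about the same.

I switch medium. Going from the gas phase to a conductor-like polarizable continuum model of toluene at B3LYP-D3(BJ)/def2-SVP, in electronic energy, moves the barrier, counted from the reactant at its lowest located minimum, by 0.3 kcal/mol: the two values count as about the same.

One model is left. Going from the gas phase to the SMD (solvation model based on density) continuum model of toluene at B3LYP-D3(BJ)/def2-SVP, in electronic energy, moves the barrier, counted from the reactant at its lowest located minimum, by 0.9 kcal/mol: the two values count as about the same.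

Where does the step lead?

The path has a 3.8 kcal/mol reaction energy at ωB97M-V/def2-TZVP//B3LYP-D3(BJ)/def2-SVP in the gas phase, in electronic energy, between the minima at the two ends of the path.

The step shows a 4.8 kcal/mol reaction energy at B3LYP-D3(BJ)/def2-SVP in the gas phase, in electronic energy, between the minima at the two ends of the path.

The isomers show a 2.8 kcal/mol reaction energy at ωB97M-V/def2-TZVP//B3LYP-D3(BJ)/def2-SVP in the gas phase, in electronic energy, between the reactant and the product, each at its lowest located minimum.

The blind forecast of 3.0 kcal/mol for the reaction energy in electronic energy between the reactant and the product, each at its lowest located minimum at ωB97M-V/def2-TZVP//B3LYP-D3(BJ)/def2-SVP in the gas phase was 0.2 kcal/mol too high, which counts as a hit.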